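Can you walk me through this step between two ketenes, and tell me what to allow for on its barrier?

Let us read the groups off the drawing: `CC[CH:9]=[C:4]=O.CC(C(C)C)=[C:6]=[O:7]>>CC[C@@H:9]1[C:4](=O)[O:7]/[C:6]1=C(\C)C(C)C`. The step drawn here, read from left to right, is a [2+2] cycloaddition of two ketenes to a 4-alkylidene beta-lactone (the diketene type).

Start with the ethyl-bearing ketene, `CC[CH:9]=[C:4]=O`. Its terminal carbon, C9, carries a hydrogen and an ethyl group and is doubly bonded to C4, the central ketene carbon. The oxygen on C4 has no label in the drawing, and its double bond to C4 appears on both sides of the reaction.

Now the other ketene, `CC(C(C)C)=[C:6]=[O:7]`. Here C6 is the central ketene carbon, doubly bonded to O7 on one side. On the other side it is doubly bonded to an unlabelled carbon that carries a methyl group and an isopropyl group. That carbon-carbon double bond also appears on both sides of the reaction.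

So the two partners bring different bonds to the step: the ethyl-bearing ketene brings its carbon-carbon double bond, and the other ketene brings its carbon-oxygen double bond. Two bonds form. C9-C6 joins the terminal carbon of the ethyl-bearing ketene to the central carbon of its partner, and C4-O7 joins the central carbon of the ethyl-bearing ketene to the oxygen of its partner. C9-C4 drops to a single bond, and C6-O7 drops to a single bond.

New in `CC[C@@H:9]1[C:4](=O)[O:7]/[C:6]1=C(\C)C(C)C` is a four-membered ring of C9, C4, O7 and C6. C9 is now a ring carbon with its hydrogen and ethyl group, drawn with one definite configuration. C4 is a carbonyl carbon bonded to O7, and C6 bears the alkylidene group outside the ring.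

Geometries from B3LYP-D3(BJ)/def2-SVP; on them electronic energies in the gas phase, barriers from the separated molecules. 21.8 kcal/mol at M06-2X/def2-TZVP, 20.3 kcal/mol at ωB97M-V/def2-TZVP: this step's barrier moves by -1.5 kcal/mol between the two. Its class, 266 steps computed alike, has a median of -0.9 kcal/mol for that change, with eight of ten from -1.8 kcal/mol to -0.3 kcal/mol: this step lies inside that span. The barrier at M06-2X/def2-TZVP with the class's median added came within 0.9 kcal/mol of the barrier at ωB97M-V/def2-TZVP in eight of ten or more of these steps: allow for as much on a next step of the class. For this step the sum is 20.9 kcal/mol and the barrier at ωB97M-V/def2-TZVP 20.3 kcal/mol: 0.6 kcal/mol apart, within the allowance.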